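Start at the reactant end of the path, where the two molecules stand as drawn: `[CH:4]#[N+:9][S-:2]` and `C[C:5](C)=[CH:3]c1ccccc1Cl`. One is a chain of three heavy atoms. C4 carries one hydrogen and a triple bond to N9, N9 carries the positive charge, and S2 at the other end of the chain carries the negative charge. The other molecule is an alkene. C5 carries two methyl groups, C3 carries one hydrogen and a benzene ring, and that ring has a chlorine on the carbon next to the point of attachment.

As a synthetic chemist I want the whole change in one line: `[CH:4]#[N+:9][S-:2].C[C:5](C)=[CH:3]c1ccccc1Cl>>C[C:5]1(C)[CH:4]=[N:9][S:2][C@@H:3]1c1ccccc1Cl`. As drawn, from left to right, this step is a 1,3-dipolar cycloaddition of a nitrile sulfide to an alkene.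

Reading across the arrow, two bonds form, C4-C5 and S2-C3. C5-C3 drops to a single bond. C4-N9 is drawn triple on the left and double on the right. The link between nitrogen and sulfur stands in the drawing on both sides. The product has a five-membered ring, with the two methyl groups on one ring carbon and the chlorinated benzene ring on the neighbouring ring carbon. All three atoms of the chain end up in that ring, and so do both alkene carbons. The chlorine and its benzene ring take part in none of the drawn bond changes.

That much I can read from the drawing. For distances and energies I turn to the calculation. The bond orders are of Wiberg's kind, in the IAO basis and the charges are IAO charges. Unless something else is named, an energy here is an electronic energy at B3LYP-D3(BJ)/def2-SVP in the gas phase, and a barrier is counted from the complex of the two partners.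

Take the atoms that have to meet, C4 with C5 and S2 with C3: at 2% of the stretch of the path in which the bonds change the electronic energy at B3LYP-D3(BJ)/def2-SVP in the gas phase is 9.0 kcal/mol above the complex of the two partners, with C4-C5 at 2.58 Å (bond order 0.06), S2-C3 at 3.08 Å (0.06).

How high is the barrier for this step? The calculation gives a barrier of 13.1 kcal/mol in electronic energy above the complex of the two partners at B3LYP-D3(BJ)/def2-SVP in the gas phase. Beside it stands a barrier of 17.8 kcal/mol in electronic energy above the complex of the two partners at ωB97M-V/def2-TZVP//B3LYP-D3(BJ)/def2-SVP in the gas phase.

Where does the transition state lie? The transition state lies at 22% of the stretch of the path in which the bonds change. Judged by how far the bond changes have come, the transition state is early. The path has a single stage.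

Back to the same pairs, C4 with C5 and S2 with C3: at 25% of the stretch of the path in which the bonds change the electronic energy at B3LYP-D3(BJ)/def2-SVP in the gas phase is 13.0 kcal/mol above the complex of the two partners, with C4-C5 at 2.14 Å (bond order 0.35), S2-C3 at 2.93 Å (0.23). The point at 25% of that stretch is not the path's end: its energy stands 50.5 kcal/mol above the minimum at the product end of the path. The step has a reaction energy in electronic energy between the minima at the two ends of the path at B3LYP-D3(BJ)/def2-SVP in the gas phase that comes to -37.5 kcal/mol. B3LYP-D3(BJ)/def2-SVP puts this step's reaction energy too high: on the same geometries ωB97M-V/def2-TZVP gives -45.9 kcal/mol.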